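`COC[CH2:1][CH:5]=O`

The bonds that have to be made and broken involve C1, C5 and a hydrogen on each, H1 and H5; the two carbons carry their atom labels in the reaction as drawn, `COC[CH2:1][CH:5]=O>>COC[CH:1]=[C:5]=O.[H][H]`. What changes in this step is this: a hydrogen-hydrogen bond forms, two carbon-hydrogen bonds break and a carbon-carbon single bond becomes a double bond; the class of this step holds steps that start from one molecule, taken from two public data sets and computed anew, that share one pattern of such changes with it. Of a structure only the changing bonds, and which of them have an atom in common, decide on membership; 9 non-hydrogen atoms is the largest member's size.

The reactant is one open-chain aldehyde molecule, drawn neutral: a methoxy group, a methylene carbon, the methylene carbon C1 and the carbonyl carbon C5, in that sequence along the chain. C5 bears the doubly bonded oxygen, the aldehyde hydrogen H5 and C1. C1 bears two hydrogens, H1 and one other, and is also bonded to C5 and to the methylene carbon that carries the methoxy oxygen. The two hydrogens that react therefore stand on adjacent carbons, joined by the single bond C1-C5. In this one step C1-H1 breaks and C5-H5 breaks. H1-H5 forms, and its two atoms make up the dihydrogen molecule, the second product. At the saddle point C1, C5, H5 and H1 form a ring of four atoms. C1-C5 rises to a double bond, and the organic product is a ketene: C5 now bears no hydrogen and is doubly bonded to C1 and to oxygen, and C1 bears one hydrogen and the methoxymethyl group.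

B3LYP-D3(BJ)/def2-SVP for energies, geometries and harmonic frequencies alike, an ideal gas at 298.15 K and 1 atm; in this class one molecule passes through the saddle point, and barriers count from the minimum at the reactant end of the path. Three terms lead from the electronic barrier to the free energy of activation: zero-point energy, thermal enthalpy, and minus the temperature times the entropy, each as a change. For this step the calculation gives 81.3 kcal/mol in electronic energy and 76.3 kcal/mol in free energy: its correction is -5.0 kcal/mol. -6.6 kcal/mol is the median correction over 87 of the class's steps, and -7.8 kcal/mol to -5.6 kcal/mol holds four in five of them; the step told here lies over that range. With 6.6 kcal/mol taken off, the electronic barrier met the barrier in free energy within 1.2 kcal/mol in at least four of five counted steps; the same serves for a further step of the class. What the median correction gives here, 74.7 kcal/mol, misses the computed 76.3 kcal/mol by 1.6 kcal/mol: outside the margin.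

How often such an estimate holds was counted on some computed cases of the class; for further cases it may hold less often.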